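What could the forecaster see? Only the drawn structures, the list of bonds that change, the method and the question. It saw no number. I start from the same place.

The reactant is `CO[C:6]([O:3][CH2:4][C:7](COC(C)=O)=[CH2:8])=[CH2:9]`. The product is `CO[C:6](=[O:3])[CH2:9][CH2:8][C:7](COC(C)=O)=[CH2:4]`. I read the labels. O3 is bonded to C6 and to C4. C6 also carries a methoxy group and the methylene end C9. C4 is bonded to C7, and C7 carries the methylene end C8 and an acetoxymethyl group. I walk the chain: C9, C6, O3, C4, C7, C8. Six atoms. C9-C8 forms. O3-C4 breaks. In the drawing C6-O3 rises to a double bond. C4-C7 rises to a double bond as well. C9-C6 drops to a single bond, and C7-C8 drops to a single bond. The reacting atoms form a ring of six atoms at the transition state, in a chair.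

Now the forecast. The forecaster reasoned that the methoxy group on C6 would steady the positive character growing there as O3-C4 loosens. It reasoned that the same group should also steady the carbonyl group of the product, so the step would be strongly downhill. The forecaster thought the acetoxymethyl group on C7 would matter little for C8 or C4. It expected the carbon-oxygen bond to be somewhat stretched while the carbon-carbon bond would still be long. The forecaster concluded that the transition state should be early, since the new bond would still be distant from its final length and the step would release energy. For the barrier it expected the methoxy group to help, and it expected the ordering of the chair to cost something.

I turn to the optimised saddle point, bond by bond. I take the new bond. The structure has C9-C8 measuring 2.43 Å at the transition state, against C9-C8 measuring 1.54 Å at the product end of the path. The blind forecast of 2.35 Å for C9-C8 at the transition state was 0.08 Å too short, which counts as a hit.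

I move to the breaking bond. I find O3-C4 measuring 1.84 Å, and for reference O3-C4 measuring 1.45 Å at the reactant end of the path. On this length, the blind forecast of 1.95 Å for O3-C4 at the transition state was 0.11 Å too long, which counts as a hit.

How far along is the change in bonding? I need a convention: the bond orders are of Wiberg's kind, in the IAO basis and the charges are IAO charges, at B3LYP-D3(BJ)/def2-SVP. Then C9-C8 has made 26% of its change in bond order at the transition state, and O3-C4 has made 44% of its change in bond order. As a mean, the two forming and breaking bonds have made 35% of their change in bond order on average. That brings me to the position of the saddle point on the path: the blind forecast that the transition state would be early holds: the transition state is early.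

The energies remain. The convention comes once: what follows is free energy (low modes after Grimme, 1 M) at ωB97X-D/def2-TZVP on geometries from B3LYP-D3(BJ)/def2-SVP in the gas phase wherever nothing else is named, with each barrier counted from the reactant at its lowest located minimum. For the whole step the calculation returns a -37.0 kcal/mol reaction energy in free energy (low modes after Grimme, 1 M) between the separate, relaxed molecules of the two sides at ωB97X-D/def2-TZVP//B3LYP-D3(BJ)/def2-SVP in the gas phase. The climb to the chair comes out as a barrier in free energy (low modes after Grimme, 1 M) above the reactant at its lowest located minimum at ωB97X-D/def2-TZVP//B3LYP-D3(BJ)/def2-SVP in the gas phase that comes to 23.2 kcal/mol. The blind forecast of 26.0 kcal/mol for the barrier in free energy (low modes after Grimme, 1 M) above the reactant at its lowest located minimum at ωB97X-D/def2-TZVP//B3LYP-D3(BJ)/def2-SVP in the gas phase was 2.8 kcal/mol too high.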